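In `c1cc(-c2ccncc2)c[c:4]([N+:9]#[C-:7])c1>>c1cc(-c2ccncc2)c[c:4]([C:7]#[N:9])c1`, the bond to be made is C4-C7 and the bond to be broken is C4-N9. As drawn, from left to right, this step is a rearrangement of an isocyanide to a nitrile. The left side is one molecule: a benzene ring with an isocyano group on C4 and, on the ring carbon meta to C4, a pyridine ring joined through the carbon para to its nitrogen. The isocyano group is attached through N9, which bears a formal positive charge, and ends in C7, which bears a formal negative charge; a triple bond links these two atoms. The right side is also one molecule, a nitrile with its cyano group on C4. That group is attached through C7 and ends in N9, and neither atom bears a formal charge as drawn. C4-C7 is the new bond, a single bond between a ring carbon and the carbon of the cyano group. C4-N9 is lost, and N9 keeps a bond to C7 alone. C4 carries no hydrogen on either side of the arrow. Both reaction energies are differences between the reactant and the product, each at its lowest located minimum, product side less reactant side; the geometries, the harmonic frequencies and the energies all come from one level, B3LYP-D3(BJ)/def2-SVP in the gas phase; the class is one in which one molecule becomes another; free energies are for ideal gases at 298.15 K, each species at 1 atm. This step's reaction energy: -19.1 kcal/mol in electronic energy, -18.8 kcal/mol in free energy; the correction is +0.3 kcal/mol. For the 14,077 computed steps of whatever class in which one molecule becomes another, the largest with 26 non-hydrogen atoms, the middle one of the corrections is 0.0 kcal/mol; four in five stay between -1.7 kcal/mol and +2.8 kcal/mol; where no class is known, nothing is added to the electronic reaction energy; keep a margin of 2.8 kcal/mol. For the 192 steps counted in this class alone the correction has a median of +0.4 kcal/mol and spans +0.1 kcal/mol to +0.5 kcal/mol in four cases of five; this step lies inside that range. The finer rule puts the reaction energy in free energy of a further step of the class at its electronic reaction energy plus 0.4 kcal/mol, margin 0.3 kcal/mol, as far as that range reaches from the median; a margin here is on the correction alone, not on the reaction energy's own accuracy. Worked on this step, the rule by the count of molecules keeps -19.1 kcal/mol; computed: -18.8 kcal/mol; 0.3 kcal/mol apart, inside the count's margin of 2.8 kcal/mol. Worked with the class's median, -19.1 kcal/mol plus 0.4 kcal/mol comes to -18.7 kcal/mol, 0.1 kcal/mol from the computed -18.8 kcal/mol, inside the class's margin of 0.3 kcal/mol; on this step the class's rule is the closer of the two.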